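`[O:9]=[CH2:1].C[NH:5]/[C:6](N)=[N:4]\N>>C/[N:5]=[C:6](\N)[N:4](N)[O:9][CH3:1]`

Which labelled atom of the formaldehyde or of the guanidine-type partner becomes more negative than any other on the way to the transition state?

One partner is formaldehyde, `[O:9]=[CH2:1]`, with the double bond C1-O9. The other partner, `C[NH:5]/[C:6](N)=[N:4]\N`, has a central carbon C6 bearing three nitrogens: a methylamino group, a free amino group and an imine nitrogen that carries a further amino group. The product is `C/[N:5]=[C:6](\N)[N:4](N)[O:9][CH3:1]`. Two bonds form, C1-H5 and N4-O9, and one breaks, N5-H5. The reacting atoms make a ring of six at the transition state. Note for the end points: at the reactant end of the path the two partners lie side by side in one complex.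

Bond by bond, the Wiberg order (IAO basis, at B3LYP-D3(BJ)/def2-SVP) at the reactant end of the path, then at the transition state, then at the product end: C1-H5 0.00, 0.59, 0.95; N4-O9 0.00, 0.24, 0.87; N5-H5 0.84, 0.29, 0.00; C6-N5 1.11, 1.40, 1.71; N4-C6 1.67, 1.26, 1.01; C1-O9 1.93, 1.34, 0.98.

In the ring of reacting atoms, the synchronicity at the transition state is 0.76: it is counted only over the bonds that form or break (C1-H5, N4-O9 and N5-H5), not over those that only change their order, and 1 would mean that all of them have gone through the same share of their change in bond order. H5 starts on the methylamino nitrogen N5 and ends in the methoxy group on C1. For the motion across the saddle point, the transition state has a single imaginary frequency of 922i cm-1; of the stretching of the three forming and breaking bonds in that mode N5-H5 makes up the largest share, 61%.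

In e, and in the order reactant end of the path, transition state, product end, the named atoms bear these IAO charges, at B3LYP-D3(BJ)/def2-SVP: H5 0.26, 0.14, 0.11; N5 -0.37, -0.34, -0.38; C6 0.34, 0.32, 0.33; N4 -0.34, -0.12, 0.01; O9 -0.37, -0.45, -0.35; C1 0.15, -0.12, -0.18.

C1 is the carbonyl carbon of formaldehyde, with two hydrogens of its own and O9 as its one heavy neighbour. As the answer to the opening question, among the named atoms C1 has become more negative by 0.27 e on the way to the transition state, more than any other. C1 is an end of the new bond C1-H5; it is no end of N5-H5, but H5, the atom it receives, is the hydrogen end of that bond.

N4 is the imine nitrogen of the guanidine-type partner, sitting between C6 and the terminal amino group, and it is the atom that O9 bonds to. On the opposite side of the ledger, among the named atoms N4 has become more positive by 0.22 e on the way to the transition state, more than any other. N4 lies across the six-membered ring from N5-H5, separated from N5 by C6.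

For the step through this ring of C1, H5, N5, C6, N4 and O9 the calculation finds a 57.0 kcal/mol barrier in electronic energy above the separated molecules at ωB97M-V/def2-TZVP//B3LYP-D3(BJ)/def2-SVP in the gas phase.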